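`COc1ccccc1[CH2:1][C:7](=[O:3])[N-:5][Cl:2]`

What sits on the reacting atoms? C7 is a carbonyl carbon: it carries a double bond to O3, a single bond to the negatively charged N5 and a single bond to the methylene carbon C1. N5 bears Cl2. C1 bears a benzene ring, and that ring has a methoxy group on the carbon next to the point of attachment.

Drawn in full, the step is `COc1ccccc1[CH2:1][C:7](=[O:3])[N-:5][Cl:2]>>COc1ccccc1[CH2:1][N:5]=[C:7]=[O:3].[Cl-:2]`.

The step drawn here, read from left to right, is a Hofmann rearrangement of an N-haloamide anion to an isocyanate and a halide ion.

Which bonds must change? C1-N5 forms, C1-C7 breaks and N5-Cl2 breaks. C7-N5 rises to a double bond. C1 thus ends up on N5, and Cl2 leaves as a free chloride ion. The drawing holds no energy, so the price of all this is the next thing to ask about.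

What should the climb cost, judged from the structures alone? The forecaster reasoned that the benzylic carbon should migrate well. It reasoned that the aryl ring and its methoxy group should ease the shift. The forecaster thought chloride an excellent leaving group, and it reasoned that the polar continuum should help the departing anion. The forecaster judged that reorganising bonds at three centres at once should still cost energy.

And what should the overall balance be? The forecaster reasoned that a weak nitrogen-chlorine bond would be traded for a strong carbon-nitrogen bond and a stable cumulated isocyanate. Charge handed to a well-solvated chloride ion should add to the release, and the reactant anion was thought to be high in energy.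

A sceptic wants the terms of the count fixed before any figure: energies are given in electronic energy at ωB97M-V/def2-TZVP//B3LYP-D3(BJ)/ma-def2-SVP (with p functions on hydrogen) in a conductor-like polarizable continuum model of water, unless something else is named, and a barrier is counted from the reactant at its lowest located minimum; the geometries were optimised in that medium too.

How high, then, is the saddle point? The calculation gives a barrier of 21.4 kcal/mol in electronic energy above the reactant at its lowest located minimum at ωB97M-V/def2-TZVP//B3LYP-D3(BJ)/ma-def2-SVP (with p functions on hydrogen) in a conductor-like polarizable continuum model of water.

The blind forecast of 20.0 kcal/mol for the barrier in electronic energy above the reactant at its lowest located minimum at ωB97M-V/def2-TZVP//B3LYP-D3(BJ)/ma-def2-SVP (with p functions on hydrogen) in a conductor-like polarizable continuum model of water came out 1.4 kcal/mol too low, which counts as a hit.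

Does that figure depend on where the count starts? Taken from the minimum at the reactant end of the path, the climb comes out as a barrier of 21.4 kcal/mol in electronic energy above the minimum at the reactant end of the path at ωB97M-V/def2-TZVP//B3LYP-D3(BJ)/ma-def2-SVP (with p functions on hydrogen) in a conductor-like polarizable continuum model of water.

What happens when the geometries stay put and the functional changes? On the geometries optimised at B3LYP-D3(BJ)/ma-def2-SVP (with p functions on hydrogen), the saddle point's and those of the minima on both sides, the barrier in electronic energy above the reactant at its lowest located minimum in a conductor-like polarizable continuum model of water comes to 13.0 kcal/mol at B3LYP-D3(BJ)/ma-def2-SVP (with p functions on hydrogen), 21.3 kcal/mol at M06-2X/def2-TZVP, 18.7 kcal/mol at PBE0-D3(BJ)/def2-TZVP, 20.1 kcal/mol at ωB97X-D/def2-TZVP and 21.4 kcal/mol at ωB97M-V/def2-TZVP.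

And what does the surrounding continuum do to the barrier? Going from the gas phase to a conductor-like polarizable continuum model of dichloromethane at B3LYP-D3(BJ)/ma-def2-SVP (with p functions on hydrogen), both on the geometries optimised in a conductor-like polarizable continuum model of water, in electronic energy, lowers the barrier, counted from the reactant at its lowest located minimum, by 3.1 kcal/mol.

Next, going from the gas phase to a conductor-like polarizable continuum model of acetonitrile at B3LYP-D3(BJ)/ma-def2-SVP (with p functions on hydrogen), both on the geometries optimised in a conductor-like polarizable continuum model of water, in electronic energy, lowers the barrier, counted from the reactant at its lowest located minimum, by 3.7 kcal/mol.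

Third, going from the gas phase to a conductor-like polarizable continuum model of water at B3LYP-D3(BJ)/ma-def2-SVP (with p functions on hydrogen), both on the geometries optimised in a conductor-like polarizable continuum model of water, in electronic energy, lowers the barrier, counted from the reactant at its lowest located minimum, by 3.9 kcal/mol.

Where does the step lead?

The path has a reaction energy of -36.7 kcal/mol in electronic energy between the minima at the two ends of the path at ωB97M-V/def2-TZVP//B3LYP-D3(BJ)/ma-def2-SVP (with p functions on hydrogen) in a conductor-like polarizable continuum model of water.

Its ends show a reaction energy of -43.8 kcal/mol in electronic energy between the minima at the two ends of the path at B3LYP-D3(BJ)/ma-def2-SVP (with p functions on hydrogen) in a conductor-like polarizable continuum model of water.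

The two sides have a reaction energy of -34.6 kcal/mol in electronic energy between the separate, relaxed molecules of the two sides at ωB97M-V/def2-TZVP//B3LYP-D3(BJ)/ma-def2-SVP (with p functions on hydrogen) in a conductor-like polarizable continuum model of water.

The blind forecast of -36.0 kcal/mol for the reaction energy in electronic energy between the separate, relaxed molecules of the two sides at ωB97M-V/def2-TZVP//B3LYP-D3(BJ)/ma-def2-SVP (with p functions on hydrogen) in a conductor-like polarizable continuum model of water came out 1.4 kcal/mol too low, which counts as a hit.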